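I begin with the drawing and read it atom by atom: `[C@@H]1(n2cnc3c2nc(N)[nH]c3=O)S[C@]([C@H](C1)O)([C:2]#[CH:4])CO.O(C)c1ccc(cc1)[N:9]=[N+:7]=[N-:5]>>C1[C@@H](S[C@](CO)([C@H]1O)[c:2]1[cH:4][n:5][n:7][n:9]1-c1ccc(OC)cc1)n1cnc2c1nc(N)[nH]c2=O`. C4 is the terminal alkyne carbon and carries one hydrogen. C2 is its neighbour in the alkyne. C2 is bonded to a quaternary ring carbon. That ring carbon also bears a hydroxymethyl group and a sulfur atom, and its other ring neighbour bears a hydroxyl group. The ring has five members, one of them sulfur. A guanine base sits on the other ring carbon bonded to sulfur.

Now the azide. N9 bears the anisyl ring, with the methoxy group para to it. N7 is the central nitrogen. N5 is the terminal nitrogen and carries nothing else.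

I compare the two sides. In the product C4 is bonded to N5, and C2 is bonded to N9. So C4-N5 forms and C2-N9 forms. C4 keeps its hydrogen. In the product the anisyl ring on N9 and the sulfur ring on C2 stand on neighbouring atoms.

The reaction is a cycloaddition of an azide to a terminal alkyne that gives the 1,5-triazole.

I have my questions now. How wide are the two gaps at the transition state? Which gap is the wider? How much of the multiple bonding in the alkyne and the azide remains there? How high does the barrier lie? Where does the product lie? Both geometries and energies are those of the neural network potential OrbMol v2. The potential mimics ωB97M-V/def2-TZVPD. Energies and geometries both carry a correction from a small network trained on related steps at the potential's target DFT level.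

I take the gaps. C2-N9 at the saddle point, 2.19 Å, is longer than C4-N5, 2.04 Å. Beside these I set C4-N5 measuring 1.36 Å in the path's last minimum and C2-N9 measuring 1.36 Å at the path's product end.

Next, the bond orders. One note on terms: GFN2-xTB provided both the charges and the Wiberg bond orders. The two new contacts show C4-N5 with a bond order of 0.32 in the transition structure and C2-N9 with a bond order of 0.23. C4-C2 is drawn as a triple bond in the reactant. The alkyne carbons show C4-C2 with a bond order of 2.53 at the transition state. N9-N7 and N7-N5 are drawn as double bonds in the reactant. The azide chain shows N9-N7 with a bond order of 1.46 at the saddle point and N7-N5 with a bond order of 2.04.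

That settles the geometry for me, so I turn to energy.

Now the convention: counting starts at the partners' complex, with gas-phase electronic energy. The computation gives a 32.0 kcal/mol barrier for this step. For the whole step I note a reaction energy that comes to -56.4 kcal/mol, from the first minimum to the last. Just one starting conformer and arrangement of the partners was followed.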